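`C1COC([CH2:5][OH:8])O1.C1CC1[N:1]=[CH2:9]>>C1COC([CH:5]=[O:8])O1.C1CC1[NH:1][CH3:9]`

`CCC[CH2:5][OH:8].C1CC1[N:1]=[CH2:9]>>CCC[CH:5]=[O:8].C1CC1[NH:1][CH3:9]`

One class holds both reactions shown: taken from left to right as drawn, either one is an uncatalysed transfer of two hydrogens from an alcohol to an imine.

Both the 1,3-dioxolan-2-yl member and the propyl member have the same imine on the left-hand side, in which N1 bears a cyclopropyl group and is doubly bonded to the methylene carbon C9. On the right-hand side this partner appears as a secondary amine, with a hydrogen on N1 and C9 as a methyl carbon. The other left-hand molecule of each member is a primary alcohol, with H5 on C5 and H8 on O8; the right-hand side has an aldehyde in its place. The changes in the drawing are common to both members. The right-hand side has two bonds that the left-hand side has not, H5-C9 and H8-N1. Two bonds of the left-hand side are gone, H5-C5 and O8-H8. C5-O8 rises to a double bond, and C9-N1 drops to a single bond. The one group that differs stands directly on C5, an atom whose bonds change, on both sides. In the 1,3-dioxolan-2-yl member it is a saturated ring, attached to C5 through the carbon between its two oxygens. That ring has five atoms. In the propyl member it is an unbranched chain of three carbons.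

What is compared throughout is the electronic reaction energy in the gas phase; structures are not part of the comparison: reactants and products are those optimised at B3LYP-D3(BJ)/def2-SVP for both levels; two reaction energies within 1.0 kcal/mol of each other are too close to call; otherwise the more negative one is named as the lower; one definition serves both members: right-hand side less left-hand side, taken between the separate, relaxed molecules of the two sides. At B3LYP/def2-SVP the reaction energy of the 1,3-dioxolan-2-yl member is -0.6 kcal/mol and that of the propyl member -9.1 kcal/mol; the two differ by 8.5 kcal/mol, with the propyl member the lower. The 1,3-dioxolan-2-yl member's reaction energy at B3LYP-D3(BJ)/def2-SVP amounts to -0.6 kcal/mol, the propyl member's to -9.2 kcal/mol, so that the propyl member lies 8.6 kcal/mol lower. The propyl member's reaction energy less the 1,3-dioxolan-2-yl member's equals the energy of an exchange on paper, in which the propyl member's reaction runs forwards and the 1,3-dioxolan-2-yl member's backwards. The shifts from B3LYP/def2-SVP to B3LYP-D3(BJ)/def2-SVP are 0.0 kcal/mol (the 1,3-dioxolan-2-yl member) and -0.1 kcal/mol (the propyl member); that takes the difference from -8.5 kcal/mol to -8.6 kcal/mol: a change of 0.1 kcal/mol. From 157 reactions of this class 169 pairs were formed and counted: a reaction energy shifts by 0.5 kcal/mol in the median, a difference by 0.2 kcal/mol (sizes only); eight in ten differences change by 0.6 kcal/mol at most; of 117 pairs with a lower member at B3LYP/def2-SVP, that member is still the lower at B3LYP-D3(BJ)/def2-SVP in 109, the other one in none, and the call is too close in 8; this pair is one of the pairs counted for the class. If a further pair from the class is to be judged, estimate the difference at B3LYP-D3(BJ)/def2-SVP by the one at B3LYP/def2-SVP; eight times out of ten the two lie within 0.6 kcal/mol; the ranking is kept in 109 of 117 ranked pairs; single reaction energies are shifted at least twice as much, 0.5 kcal/mol against 0.2 kcal/mol in the median; agreement between the two settings is counted; the accuracy of either level is a separate matter. For this pair the rule is off by 0.1 kcal/mol, a miss within the 0.6 kcal/mol that covers eight pairs in ten; the propyl member stays the lower member, at B3LYP/def2-SVP and at B3LYP-D3(BJ)/def2-SVP.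

How often such an estimate holds was counted on some computed cases of the class; for further cases it may hold less often.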